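The bonds that have to break in `COC(=O)[C:5]1=[CH:2][C@@H:1]2[C@@H](c3ccco3)C[C@H:8]1[O:4][C:7]2=O>>COC(=O)[C:5]1=[CH:8]C[C@H](c2ccco2)[CH:1]=[CH:2]1.O=[C:7]=[O:4]` are C1-C7 and C8-O4; between atoms that stand apart on the reactant side, none has to form. The step drawn here, read from left to right, is a retro-Diels-Alder loss of carbon dioxide from the bicyclic adduct of a 2-pyrone and an alkene.

What does the reactant look like around these bonds? In `COC(=O)[C:5]1=[CH:2][C@H:1]2[C:7](=O)[O:4][C@@H:8]1C[C@@H]2c1ccco1`, C1 and C8 are the bridgeheads, and three bridges of two atoms each run between them. One is the lactone bridge: C7, which carries a carbonyl oxygen, and O4. One is C2 and C5, joined by a double bond, with the methyl ester group on C5. The third is a pair of saturated carbons: a methylene on the C8 side and, on the C1 side, a methine bearing a furan ring through the carbon next to the furan oxygen.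

What leaves? With C1-C7 and C8-O4 broken, the lactone bridge comes away as `O=[C:7]=[O:4]`. In that molecule O4-C7 rises to a double bond, beside the carbonyl bond that C7 already had.

What stays behind? The other product is `COC(=O)[C:5]1=[CH:8]C[C@H](c2ccco2)[CH:1]=[CH:2]1`, a single carbon ring of six atoms. In it C1-C2 rises to a double bond, C5-C8 rises to a double bond, and C2-C5 drops to a single bond. The four atoms C1, C2, C5 and C8 make up the diene of the ring, with the ester group at its inner carbon C5.

The class is one in which one molecule becomes two; both reaction energies are taken between the separate, relaxed molecules of the two sides, the reactant side's energy being taken off the product side's; geometries, harmonic frequencies and energies are all computed at B3LYP-D3(BJ)/def2-SVP in the gas phase. A correction of -3.6 kcal/mol leads from this step's reaction energy of -3.1 kcal/mol in electronic energy to -6.7 kcal/mol with zero-point energy. Zero-point energy is what vibrations hold even at absolute zero; one molecule ends as two, so some vibrations have turned into free motion, and the product side holds less zero-point energy. Over all 8,144 computed steps in which one molecule becomes two, whatever their class, none larger than 24 non-hydrogen atoms, the median of the corrections is -3.8 kcal/mol and four in five fall between -5.0 kcal/mol and -2.4 kcal/mol; so a step of no known class is estimated by its electronic reaction energy less 3.8 kcal/mol, with 1.4 kcal/mol as the margin. In this one class 384 steps are counted: median correction -3.6 kcal/mol, four fifths of them between -3.8 kcal/mol and -3.1 kcal/mol; the step told here stands inside that range. For a further step of the class: take 3.6 kcal/mol off its electronic reaction energy to obtain the one with zero-point energy; margin 0.5 kcal/mol, as far as that range reaches from the median; the margins told here describe the correction's spread, not the reaction energy's accuracy. On this step the coarser rule gives -6.9 kcal/mol against -6.7 kcal/mol computed: 0.2 kcal/mol apart, inside the coarser rule's margin of 1.4 kcal/mol. The class's rule on this step: -3.1 kcal/mol less 3.6 kcal/mol gives -6.7 kcal/mol, which is the computed value to the tenth; of the two the class's rule lands nearer.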